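`O=[C:2]1[O:3][CH2:4][C@@H:9]1c1ncco1>>O=[C:2]=[O:3].c1coc([CH:9]=[CH2:4])n1`

`O=[C:2]1[O:3][CH2:4][C@@H:9]1Cl>>O=[C:2]=[O:3].Cl[CH:9]=[CH2:4]`

The pair shown is made of two reactions of a single class: from left to right as drawn, a loss of carbon dioxide from a beta-lactone ([2+2] cycloreversion to an alkene) each time.

The oxazol-2-yl member and the chloro member share the same core on the left-hand side: a four-membered ring of C2, O3, C4 and C9, with a carbonyl oxygen outside the ring on C2 and two hydrogens on C4. Each left-hand side is one molecule. Each right-hand side is two molecules: carbon dioxide, made of C2, O3 and the carbonyl oxygen, and an alkene made of C4 and C9 with its group. The bond changes are the same in both members. C9-C2 breaks and C4-O3 breaks, so the ring is gone on the right. C9-C4, a single bond in the ring, rises to a double bond, and O3-C2, also single in the ring, rises to a double bond. The one group that differs stands on C9. In the oxazol-2-yl member it is a five-membered ring holding one nitrogen and one oxygen, joined to C9 through the carbon between those two atoms; in the chloro member it is a chlorine atom. On both sides of each reaction the group sits directly on C9, an atom whose bonds change: a ring carbon on the left, an alkene carbon on the right. The carbon dioxide is the same molecule in both members, with the group absent from it.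

A reaction energy is, for both members, the difference between the separate, relaxed molecules of the two sides, left-hand side subtracted from right-hand side; the level B3LYP-D3(BJ)/def2-SVP and electronic energy are common to the four reaction energies; a difference of 1.0 kcal/mol or less is too close to call; above that, the lower reaction energy is the more negative or less positive one; the structures of reactants and products were optimised once, in the gas phase, and both media use them.

In the gas phase the reaction energy of the oxazol-2-yl member is -15.5 kcal/mol and that of the chloro member -14.8 kcal/mol; with a difference of 0.7 kcal/mol no lower member is named.

In a conductor-like polarizable continuum model of toluene, -14.3 kcal/mol is computed as the reaction energy of the oxazol-2-yl member, -13.2 kcal/mol as that of the chloro member; the difference comes to 1.1 kcal/mol, and the lower value belongs to the oxazol-2-yl member.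

The difference, the chloro member's reaction energy less the oxazol-2-yl member's, is itself a reaction energy: that of a formal exchange, the chloro member's reaction run forwards and the oxazol-2-yl member's run backwards.

The oxazol-2-yl member's reaction energy shifts by +1.2 kcal/mol between the gas phase and the conductor-like model of toluene; the chloro member's shifts by +1.6 kcal/mol; the difference reads +0.7 kcal/mol in the gas phase and +1.1 kcal/mol in the conductor-like model of toluene and so changes by 0.4 kcal/mol.

Within the class (196 counted pairs from 106 reactions), this change of medium shifts a reaction energy by 1.4 kcal/mol and the difference within a pair by 0.3 kcal/mol, median sizes; in eight pairs out of ten the difference changes by at most 0.5 kcal/mol; for the 140 pairs that can be ranked in the gas phase, the ranking in the conductor-like model of toluene is the same in 133, reversed in none and too close to call in 7; this pair was itself counted.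

For a pair of the class that was not counted, take the difference in the conductor-like model of toluene to be its value in the gas phase: within 0.5 kcal/mol of that value eight times out of ten; the ranking is kept in 133 of 140 ranked pairs; for a single reaction energy the median shift is 1.4 kcal/mol, two times the difference's 0.3 kcal/mol or more; what is measured is the change of medium, not the error of the continuum model.

In this pair the difference changes by 0.4 kcal/mol, within the rule's 0.5 kcal/mol; in the gas phase no lower member can be named, while in the conductor-like model of toluene the oxazol-2-yl member lies lower.

How often such an estimate holds was counted on some computed cases of the class; for further cases it may hold less often.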